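Which bonds form and break in the step `C([C@H](Cc1c(c([CH:5]=[O:2])c(C)cc1O)O)O)(=C)CCC1CCCCC1.O1CC[C:1]([N:9]2[C@@H](CCC2)[C:6]([OH:4])=O)=[CH:3]C1>>[O-:4][C:6](=O)[C@@H]1CCC/[N+:9]1=[C:1]1/CCOC[C@H:3]1[C@H:5]([OH:2])c1c(cc(c(C[C@H](O)C(=C)CCC2CCCCC2)c1O)O)C`, what does the transition state look like, and how large is the barrier?

In the substrate, the aldehyde carbon C5 bears one hydrogen, is doubly bonded to O2 and sits on the benzene ring. The two ring carbons next to it carry a methyl group and a hydroxyl group. In the pyranone proline enamine, N9 sits on C1, and C1 is doubly bonded to C3 inside a six-membered ring that contains one oxygen atom. C3 bears one hydrogen, and its other ring neighbour is a methylene group bonded to that ring oxygen. N9 belongs to a five-membered ring. The ring carbon next to N9 carries the carboxylic acid group, made up of C6, its doubly bonded oxygen and O4, with H4 on O4.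

In the product, C5 bears the hydroxyl group O2-H4 and is bonded to C3. N9 carries a formal positive charge and is doubly bonded to C1, and O4 carries a formal negative charge. Two bonds form, C5-C3 and O2-H4, and one breaks, H4-O4. C1-C3 falls to a single bond, N9-C1 becomes a double bond, and C5-O2 drops to a single bond.

In kind, the step is an addition of a proline enamine to an aldehyde.

How far apart are C5 and C3 in the transition structure, and where does H4 stand between O4 and O2? The optimised saddle point has lengths of 1.93 Å for C5-C3 and 1.60 Å for O2-H4 and 1.00 Å for H4-O4 in the transition state. The two forming bonds stand beside C5-C3 at 1.58 Å at the path's product end and O2-H4 measuring 1.00 Å at the path's end. The breaking bond stands beside H4-O4 at 0.98 Å in the path's first minimum.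

Here Wiberg bond orders were computed with GFN2-xTB. What bond orders do the changing bonds have at the transition state? The carbon-carbon bond being made has a C5-C3 bond order of 0.48 at the saddle. The two bonds to H4 show an O2-H4 bond order of 0.09 and an H4-O4 bond order of 0.74. In the enamine part there is a C1-C3 bond order of 1.28 and an N9-C1 bond order of 1.41. The aldehyde and acid groups contribute a C5-O2 bond order of 1.31 and an O4-C6 bond order of 1.22.

How high is the barrier, and what is the energy of the product side?

OrbMol v2 (a neural network potential) provided the geometries and energies. Throughout, counting starts at the complex of the two partners, in gas-phase free energy (298 K and 1 atm, Grimme's treatment of low modes), unless noted. For this step the computation finds a 19.5 kcal/mol barrier. On the product side stands a reaction energy of 10.8 kcal/mol between the path's two minima. The path began from one initial conformer. The potential was fitted to ωB97M-V/def2-TZVPD. To agree with DFT on steps of this kind, the energy of the saddle point was lowered by three tenths of a kcal/mol.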